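`CCOC(=O)[C:1]#[N+:7][O-:8].CC[C:2]#[C:4]C`

Look at the two bonds you have to make, C1-C4 and O8-C2, in this reaction: `CCOC(=O)[C:1]#[N+:7][O-:8].CC[C:2]#[C:4]C>>CCOC(=O)[c:1]1[n:7][o:8][c:2](CC)[c:4]1C`. As drawn, from left to right, this step is a 1,3-dipolar cycloaddition of a nitrile oxide to an alkyne. What are the two molecules? The nitrile oxide `CCOC(=O)[C:1]#[N+:7][O-:8]` has a chain of three reacting atoms: C1 is triply bonded to N7, which carries the formal positive charge, and N7 is singly bonded to O8, which carries the formal negative charge. What sits on C1? An ethyl ester group, attached through its carbonyl carbon. The alkyne `C[C:4]#[C:2]CC` has its triple bond between C2 and C4, with an ethyl group on C2 and a methyl group on C4. And what do you have to break? As drawn, no bond breaks: C1-N7 and C4-C2, triple bonds in the reactants, stand as ring bonds in the product. What is new in `CCOC(=O)[c:1]1[n:7][o:8][c:2](CC)[c:4]1C`? A five-membered ring of C1, N7, O8, C2 and C4, in which C1 bears the ester group, C2 the ethyl group and C4 the methyl group, and the formal charges on N7 and O8 are gone. Gas phase, electronic energies, barriers from the separated molecules; the geometries come from B3LYP-D3(BJ)/def2-SVP. 10.7 kcal/mol at B3LYP-D3(BJ)/def2-SVP, 13.5 kcal/mol at B3LYP-D3(BJ)/def2-TZVP: this step's barrier moves by +2.8 kcal/mol between the two. Among the 138 steps of its class computed alike the median move is +2.8 kcal/mol; between +2.1 kcal/mol and +3.7 kcal/mol lie eight of ten: this step lies inside that span. An estimate for a next step of the class computed alike: its barrier at B3LYP-D3(BJ)/def2-SVP and the class's median on top, 0.9 kcal/mol either way, for the barrier at B3LYP-D3(BJ)/def2-TZVP; eight of ten or more of the counted steps bear that out. Taken as it is, this step's barrier at B3LYP-D3(BJ)/def2-SVP misses the one at B3LYP-D3(BJ)/def2-TZVP by 2.8 kcal/mol; adding the median gives 13.5 kcal/mol and leaves 0.0 kcal/mol: within the allowance. None of the 138 steps counted is this step.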